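`Brc1ccc([C:1]#[N+:7][S-:5])cc1.CS[CH:2]=[CH2:3]`

Let us write down what has to happen. Two bonds have to form, C1-C2 and S5-C3, in the step we have on the board: `Brc1ccc([C:1]#[N+:7][S-:5])cc1.CS[CH:2]=[CH2:3]>>CS[C@@H:2]1[C:1](c2ccc(Br)cc2)=[N:7][S:5][CH2:3]1`. C2-C3 drops to a single bond. C1-N7 is drawn triple on the left and double on the right.

Let us take the left side atom by atom. C1 carries the bromophenyl ring and is bonded to N7, and N7 is bonded to S5. The formal charges are plus on N7 and minus on S5. In the other molecule, C2 bears the sulfur with its methyl group, and C3 is the methylene end. Reading across the arrow, C1 meets C2 and S5 meets C3. Hence the chain C1, N7, S5 and the pair C2, C3 close up into one ring. The product as drawn has a ring of five atoms. We can read the new neighbours off the right side: C1 has C2, N7 and the bromophenyl ring; C2 has C1, C3, the methyl-bearing sulfur and a hydrogen; S5 has N7 and C3; C3 has C2, S5 and two hydrogens. The formal charges on N7 and S5 are gone from the drawing.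

The step drawn here, read from left to right, is a 1,3-dipolar cycloaddition of a nitrile sulfide to an alkene.

A word on how we count. For the bonds, by bond order is meant the Wiberg bond order in the IAO basis. For the energies, barriers are counted from the complex of the two partners; unless something else is named they are given in electronic energy, in the gas phase, at B3LYP-D3(BJ)/def2-SVP.

Take the pairs C1 with C2 and S5 with C3 on the path: 24% into the stretch of the path in which the bonds change, the electronic energy at B3LYP-D3(BJ)/def2-SVP in the gas phase stands at 12.9 kcal/mol above the complex of the two partners; C1-C2 is 2.52 Å long (bond order 0.11), S5-C3 is 2.81 Å long (0.14).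

Where does the transition state lie? The transition state lies at 42% of the stretch of the path in which the bonds change. Judged by how far the bond changes have come, the transition state is early.

How high is that pass? The calculation has a barrier in electronic energy above the complex of the two partners at B3LYP-D3(BJ)/def2-SVP in the gas phase that comes to 15.3 kcal/mol. Right beside it stands a barrier in electronic energy above the complex of the two partners at ωB97M-V/def2-TZVP//B3LYP-D3(BJ)/def2-SVP in the gas phase that comes to 18.0 kcal/mol. The path runs in one stage.

We go back to the pairs C1 with C2 and S5 with C3 on the far side of the pass: 76% into the stretch of the path in which the bonds change, the electronic energy at B3LYP-D3(BJ)/def2-SVP in the gas phase stands at 3.5 kcal/mol below the complex of the two partners; C1-C2 is 1.80 Å long (bond order 0.81), S5-C3 is 2.34 Å long (0.76).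

At 76% of that stretch the path is not yet at its end: the energy there lies 31.7 kcal/mol above the minimum at the product end of the path. The step carries a -35.2 kcal/mol reaction energy in electronic energy between the minima at the two ends of the path at B3LYP-D3(BJ)/def2-SVP in the gas phase. For steps of this kind the more reliable ωB97M-V/def2-TZVP puts the reaction energy about 10 kcal/mol lower than B3LYP-D3(BJ)/def2-SVP does, which would make it about -45 kcal/mol for this step.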